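`[CH2:9]=[CH:7][CH:1]=[CH2:2].O=C1C=CC(=O)[CH:5]=[C:3]1F`

Notes to self, fluoroquinone plus butadiene. The ring in which the bonds change has six atoms at the saddle point: C9, C7, C1 and C2 from the diene `[CH2:9]=[CH:7][CH:1]=[CH2:2]`, then C5 and C3 from the quinone `O=C1C=CC(=O)[CH:5]=[C:3]1F`. C3 carries the fluorine, C5 carries a hydrogen, and each of them sits next to a carbonyl carbon. Whole reaction with labels: `[CH2:9]=[CH:7][CH:1]=[CH2:2].O=C1C=CC(=O)[CH:5]=[C:3]1F>>O=C1C=CC(=O)[C@H:5]2[CH2:2][CH:1]=[CH:7][CH2:9][C@@:3]12F`.

Reading the bond changes off the drawings. C9-C3 forms and C2-C5 forms. These are the two new carbon-carbon bonds that join the partners. C9-C7 drops to a single bond, and C1-C2 drops to a single bond. C7-C1 rises to a double bond. C3-C5 drops to a single bond. The other ring alkene of the quinone and both carbonyl groups are drawn the same on both sides. The product `O=C1C=CC(=O)[C@:3]2(F)[CH2:9][CH:7]=[CH:1][CH2:2][C@H:5]12` has two fused six-membered rings sharing the C3-C5 edge. The transition state found is the endo one.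

What I want to remember from this case is the level. The convention goes here: barriers are counted from the separated molecules; unless something else is named they are given in electronic energy, in the gas phase, at B3LYP-D3(BJ)/def2-SVP. That same level supplied the optimised saddle point and the minima on both sides; each other level is a single point on those structures.

Questions for later me. What does leaving the geometry's own level do to the barrier? By how much, for each of the four other levels? And what are the barriers themselves?

Shifts come before barriers, one level after another. Starting with the other functional family: set against B3LYP-D3(BJ)/def2-SVP, M06-2X/6-311+G(d,p)//B3LYP-D3(BJ)/def2-SVP raises the barrier, counted from the separated molecules, by 3.0 kcal/mol, both in electronic energy in the gas phase. Next, three basis sets with one and the same functional. Set against B3LYP-D3(BJ)/def2-SVP, ωB97X-D/def2-SVP//B3LYP-D3(BJ)/def2-SVP raises the barrier, counted from the separated molecules, by 4.1 kcal/mol, both in electronic energy in the gas phase. Set against B3LYP-D3(BJ)/def2-SVP, ωB97X-D/6-311+G(d,p)//B3LYP-D3(BJ)/def2-SVP raises the barrier, counted from the separated molecules, by 5.8 kcal/mol, both in electronic energy in the gas phase. Set against B3LYP-D3(BJ)/def2-SVP, ωB97X-D/def2-TZVP//B3LYP-D3(BJ)/def2-SVP raises the barrier, counted from the separated molecules, by 8.2 kcal/mol, both in electronic energy in the gas phase.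

Now the barriers, same order of levels. The reference value is a barrier of 8.7 kcal/mol in electronic energy above the separated molecules at B3LYP-D3(BJ)/def2-SVP in the gas phase. The single point that heads the list yields a barrier of 11.6 kcal/mol in electronic energy above the separated molecules at M06-2X/6-311+G(d,p)//B3LYP-D3(BJ)/def2-SVP in the gas phase. Then comes a barrier of 12.8 kcal/mol in electronic energy above the separated molecules at ωB97X-D/def2-SVP//B3LYP-D3(BJ)/def2-SVP in the gas phase. Next stands a barrier of 14.5 kcal/mol in electronic energy above the separated molecules at ωB97X-D/6-311+G(d,p)//B3LYP-D3(BJ)/def2-SVP in the gas phase. The list closes with a barrier of 16.9 kcal/mol in electronic energy above the separated molecules at ωB97X-D/def2-TZVP//B3LYP-D3(BJ)/def2-SVP in the gas phase.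

Reaction energies, kept apart, two entries only. The geometry's own level has a -43.8 kcal/mol reaction energy in electronic energy between the separate, relaxed molecules of the two sides at B3LYP-D3(BJ)/def2-SVP in the gas phase. For the closing single point of the list the calculation gives a -43.9 kcal/mol reaction energy in electronic energy between the separate, relaxed molecules of the two sides at ωB97X-D/def2-TZVP//B3LYP-D3(BJ)/def2-SVP in the gas phase.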